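As drawn, the methoxy member is `CC(C)/[CH:5]=[S+:2]/[O-:7].CO[C:9](C)=[CH2:4]>>CO[C@:9]1(C)[O:7][S:2][C@@H:5](C(C)C)[CH2:4]1`. The three-atom partner `CC(C)/[CH:5]=[S+:2]/[O-:7]` has C5 bonded to S2 and S2 to O7, with an isopropyl group on C5. The alkene `CO[C:9](C)=[CH2:4]` has a methylene end, C4, and a second end, C9, carrying a methyl group and the methoxy group. The oxazol-2-yl member keeps all of this and swaps one group on C9, which gives the alkene `C[C:9](c1ncco1)=[CH2:4]` and the reaction `CC(C)/[CH:5]=[S+:2]/[O-:7].C[C:9](c1ncco1)=[CH2:4]>>CC(C)[C@H:5]1[S:2][O:7][C@:9](C)(c2ncco2)[CH2:4]1`.

Two bonds form, C5-C4 and O7-C9, closing a ring of five atoms with S2 in it. C4-C9 drops to a single bond in the same step, and so does C5-S2. The varied group sits directly on C9, an atom that gains a bond, and C4 is one bond away from that carbon.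

Open questions for later me: what does the swap do to the barrier? Does the bond at the changed carbon respond? Where does each member's step end?

Barrier comes next. For the energies, unless something else is named, an energy here is an electronic energy at ωB97M-V/def2-TZVP on geometries from B3LYP-D3(BJ)/def2-SVP in the gas phase and a barrier is counted from the separated molecules. Each member's transition state is the endo one; the exo paths are not compared here. Endo and exo go by the alkene's methyl group here, and not by its ether or aryl group. In the calculation, going from the methoxy member to the oxazol-2-yl member lowers the barrier in electronic energy above the separated molecules at ωB97M-V/def2-TZVP//B3LYP-D3(BJ)/def2-SVP in the gas phase by 1.5 kcal/mol, from 17.0 kcal/mol to 15.5 kcal/mol.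

Now the two transition states, one at a time. For the bonds, bond orders are Wiberg bond orders in the IAO basis, at B3LYP-D3(BJ)/def2-SVP. The changed group stands on C9. The bond to ask about next is therefore O7-C9, set against its partner C5-C4. How do these two stand in the methoxy member? At the transition state of the methoxy member, C5-C4 is further along than O7-C9. And with the oxazol-2-yl group on C9? At the transition state of the oxazol-2-yl member, O7-C9 is less advanced than C5-C4.

Then C5-C4, at the methylene end, in numbers: C5-C4 has covered 40% of the way to its product bond order at the transition state of the methoxy member, and C5-C4 has covered 45% of the way to its product bond order at the transition state of the oxazol-2-yl member.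

How do the shares of bond change and the evenness of the two new bonds compare? The two members are about the same in the mean share of their change in bond order that the two forming bonds have made, the share of its change in bond order that O7-C9 has made and the synchronicity, all at the transition state. Where on the path do the two saddle points sit? In the calculation, the transition state is early in both members.

Last, the end of the step. The methoxy member closes to `CO[C@@]1(C)C[C@H](C(C)C)SO1`, the oxazol-2-yl member to `CC(C)[C@@H]1C[C@@](C)(c2ncco2)OS1`. For these two rings, the reaction energy in electronic energy between the separate, relaxed molecules of the two sides at ωB97M-V/def2-TZVP//B3LYP-D3(BJ)/def2-SVP in the gas phase for the oxazol-2-yl member, -35.8 kcal/mol, is higher than that for the methoxy member, -39.8 kcal/mol.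

The calculation has one other pair of barriers to note beside the pair above: the barrier in electronic energy above the separated molecules at B3LYP-D3(BJ)/def2-SVP in the gas phase for the oxazol-2-yl member, 3.6 kcal/mol, is lower than that for the methoxy member, 6.0 kcal/mol.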